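How far along its path does the saddle point of this step lie, and does that go with the class of the step: `[CH2:5]=[S+:8][O-:4].O=[N+]([O-])c1ccc([C:1]#[CH:3])cc1>>O=[N+]([O-])c1ccc([C:1]2=[CH:3][CH2:5][S:8][O:4]2)cc1`?

Two bonds have to be made, C5-C3 and O4-C1. The step drawn here, read from left to right, is a 1,3-dipolar cycloaddition of a sulfine (a thiocarbonyl oxide) to an alkyne.

Take the two molecules in turn. The sulfine is `[CH2:5]=[S+:8][O-:4]`, a chain of three heavy atoms with S8 in the middle and C5 and O4 at its ends. As drawn, C5 is double-bonded to S8, S8 carries a formal positive charge, and O4 carries a formal negative charge. C5 is a methylene end: it bears two hydrogens and no other group. O4 is bonded to S8 alone.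

The alkyne is `O=[N+]([O-])c1ccc([C:1]#[CH:3])cc1`. Its triple bond joins C1 and C3. C3 is the terminal carbon and bears one hydrogen. C1 bears a benzene ring, and that ring has a nitro group in the para position relative to C1. The nitro group therefore stands on the ring and on neither of the two alkyne carbons.

Now follow the atoms. The methylene end of the sulfine meets the terminal carbon of the alkyne, and C5-C3 forms. The oxygen end meets the carbon that bears the benzene ring, and O4-C1 forms. C5-S8 drops to a single bond. C3-C1 drops to a double bond. No atom leaves, and S8 stays attached to both C5 and O4.

The product is `O=[N+]([O-])c1ccc([C:1]2=[CH:3][CH2:5][S:8][O:4]2)cc1`. Its ring runs from C1 to C3, on to C5, S8 and O4, and back to C1. The formal charges of the sulfine are gone from S8 and O4 as drawn. C3 keeps its hydrogen, and C5 keeps its two hydrogens and now stands between C3 and S8. C1 keeps the benzene ring as a group outside the new ring, and the nitro group stays where it was.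

A path was followed from the saddle point down to both ends, the separate-looking pair on one side and this product on the other. At the saddle point the reacting atoms form a ring of five atoms: C1, C3, C5, S8 and O4.

A bond's progress is the share made of its change in Wiberg bond order from end to end of the path; the energies, electronic, in the gas phase, at B3LYP-D3(BJ)/def2-SVP, count from the complex of the two partners. This step's barrier is 15.8 kcal/mol and its reaction energy -59.9 kcal/mol. The saddle point in numbers: C5-C3 2.06 Å (bond order 0.42) and O4-C1 2.63 Å (bond order 0.15). There the two forming bonds have come 27% of their way on the mean; in its class, 405 steps computed alike, the median is 30% and eight of ten lie between 28% and 31%: this step lies at the lower edge of that span, within a point of its end. These steps split at their median reaction energy, -57.5 kcal/mol: the more downhill half has its saddle points at a median of 29%, the other half at 30%: within a point of each other: in this class the two halves do not part; this step is of the more downhill half. Three classes, computed alike and ordered by their median reaction energies, each with that median and, behind it, the median of how far the bonds have come at its saddle points: this step's own class, 405 steps: -57.5 kcal/mol, 30%; 174 steps of the kind a 6 pi electrocyclic ring closure: -22.7 kcal/mol, 40%; 32 steps of the kind a [2+2] cycloreversion of a cyclobutanone to a ketene and an alkene: +22.7 kcal/mol, 52%. Within 2 points of the median of this step's class: there lie eight of ten or more of its steps, and so much a next step of the class has to allow for. Oxidised sulfur needs a larger basis than def2-SVP. With the geometries unchanged, a better level, ωB97M-V/def2-TZVP, gives this step a barrier of 23.8 kcal/mol and a reaction energy of -49.6 kcal/mol. At ωB97M-V/def2-TZVP the median reaction energy for this step's class would be about -50 kcal/mol in place of -57.5 kcal/mol.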